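In `CC(C(C)C)=[C:8]=[O:9].CO[C:5](C)=[C:3]=O>>CO[C@:5]1(C)/[C:8](=C(\C)C(C)C)[O:9][C:3]1=O` the work list is this: C5-C8 forms, C3-O9 forms, C5-C3 drops to a single bond, and C8-O9 drops to a single bond. As drawn, from left to right, this step is a [2+2] cycloaddition of two ketenes to a 4-alkylidene beta-lactone (the diketene type).

Take the two molecules in turn. The ketene `CC(=[C:8]=[O:9])C(C)C` supplies C8 and O9. C8 is its central carbon, double-bonded to O9 on one side and to an unlabelled carbon on the other, and that unlabelled carbon carries a methyl group and an isopropyl group. The ketene `CO[C:5](C)=[C:3]=O` supplies C5 and C3. Here C3 is the central carbon, double-bonded to C5 on one side and to its own oxygen on the other, and C5 is the end carbon, carrying a methoxy group and a methyl group.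

Now the product `CO[C@@:5]1(C)[C:3](=O)[O:9]/[C:8]1=C(/C)C(C)C`. It holds a four-membered ring. Going round it, C5 is joined to C8, C8 to O9, O9 to C3, and C3 back to C5. Two of the ring atoms come from each ketene. C5 keeps its methoxy group and its methyl group and has four different neighbours: those two groups, C8 and C3. It is a quaternary carbon, and the drawn product marks its configuration. C3 keeps its own oxygen as a carbonyl group and is bonded to the ring oxygen O9. C8 keeps its double bond to the unlabelled carbon, which stands outside the ring and still carries the methyl group and the isopropyl group. O9 is single-bonded to C8 and to C3.

Each ketene uses a different double bond. In the ketene that carries the methoxy group, the double bond used is C5-C3, between its two carbons. In the ketene that carries the isopropyl group, the double bond used is C8-O9, between carbon and oxygen. The carbon-oxygen double bond at C3 and the carbon-carbon double bond at C8 stay in place in the product.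

Counted from the complex of the two partners, the energies are electronic, at B3LYP-D3(BJ)/def2-SVP in the gas phase; how far a bond has come is measured by the share made of its change in Wiberg bond order from end to end of the path. 19.8 kcal/mol up to the saddle point, -36.3 kcal/mol from end to end of the path. At the saddle point C5-C8 measures 2.11 Å (bond order 0.31) and C3-O9 measures 2.23 Å (bond order 0.16). The 251 steps of its class, computed alike, have a median of 33% for how far the two forming bonds have come at the saddle point, and eight of ten lie between 26% and 44%; here it is 25% on the mean: this step lies at the lower edge of that span, within a point of its end. Cut in two at their median reaction energy, -30.8 kcal/mol, these steps part so: the more downhill half has its saddle points at a median of 28%, the other half at 39%: in this class the bonds have come less far at the saddle points of the more downhill steps; this step is of the more downhill half. Its class beside two others computed alike, in the order of their median reaction energies; each gives that median and the median of how far the bonds have come at the saddle points: a 1,3-dipolar cycloaddition of a nitrile oxide to an alkyne, 118 steps: -76.2 kcal/mol, 18%; this step's class, 251 steps: -30.8 kcal/mol, 33%; a cheletropic loss of carbon monoxide from a cyclic ketone to a diene, 333 steps: +28.4 kcal/mol, 58%. In 97 of every 100 steps of this step's class the bond that stands in C5-C8's place is further along at the saddle point than the one in C3-O9's, in 0 the other way round; in 3 the two are level or no call can be made; in this step C5-C8 is the further along. Within 11 points of the median of this step's class: there lie eight of ten or more of its steps, and so much a next step of the class has to allow for; less far the more downhill that next step is.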